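The question is how high the barrier of this step stands, and what each level of theory gives for it on the same set of optimised structures.

In `COC(=O)C[N+:5](=[CH2:1])[O-:7].COC[CH:9]=[CH2:3]>>COC[C@H:9]1[CH2:1][N:5](CC(=O)OC)[O:7][CH2:3]1`, N5 carries the formal positive charge and a methylene arm that ends in the ester group, O7 carries the formal negative charge, and C1 is a bare methylene end. On the alkene, C9 bears the methoxymethyl group and C3 is a methylene end. The step drawn here, read from left to right, is a 1,3-dipolar cycloaddition of a nitrone to an alkene. The new bonds are C1-C9 and O7-C3. C1-N5 drops to a single bond, and C9-C3 drops to a single bond. The product `COC[C@@H:9]1[CH2:3][O:7][N:5](CC(=O)OC)[CH2:1]1` holds a ring of five atoms, C9, C1, N5, O7 and C3, with the methoxymethyl group on C9 and the ester arm on N5. At the saddle point the reacting atoms form a ring of five atoms, and the arrangement is exo.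

The saddle point and the minima on both sides were optimised at B3LYP-D3(BJ)/def2-SVP, and every other level below is a single point on those structures. What is the barrier at the level of the optimisation, what is the reaction energy, and what does each other level give for the two?

The setting, unless another is named: electronic energy, B3LYP-D3(BJ)/def2-SVP, the gas phase, with a barrier measured from the separated molecules. The calculation assigns the step a barrier of 5.4 kcal/mol at B3LYP-D3(BJ)/def2-SVP in the gas phase, in electronic energy, above the separated molecules. Beside it stands a -34.5 kcal/mol reaction energy at B3LYP-D3(BJ)/def2-SVP in the gas phase, in electronic energy, between the separate, relaxed molecules of the two sides.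

Take the same functional with another basis set. The step then has a barrier of 4.0 kcal/mol at B3LYP-D3(BJ)/6-31G(d)//B3LYP-D3(BJ)/def2-SVP in the gas phase, in electronic energy, above the separated molecules. Its companion is a -36.7 kcal/mol reaction energy at B3LYP-D3(BJ)/6-31G(d)//B3LYP-D3(BJ)/def2-SVP in the gas phase, in electronic energy, between the separate, relaxed molecules of the two sides. In terms of the shift, going from B3LYP-D3(BJ)/def2-SVP to B3LYP-D3(BJ)/6-31G(d)//B3LYP-D3(BJ)/def2-SVP, in electronic energy in the gas phase, lowers the barrier, counted from the separated molecules, by 1.4 kcal/mol.

A third basis set under that functional comes next. Here the step has a barrier of 10.9 kcal/mol at B3LYP-D3(BJ)/def2-TZVP//B3LYP-D3(BJ)/def2-SVP in the gas phase, in electronic energy, above the separated molecules. With it comes a -26.5 kcal/mol reaction energy at B3LYP-D3(BJ)/def2-TZVP//B3LYP-D3(BJ)/def2-SVP in the gas phase, in electronic energy, between the separate, relaxed molecules of the two sides. Going from B3LYP-D3(BJ)/def2-SVP to B3LYP-D3(BJ)/def2-TZVP//B3LYP-D3(BJ)/def2-SVP, in electronic energy in the gas phase, raises the barrier, counted from the separated molecules, by 5.5 kcal/mol.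

Now a second functional, with two basis sets. The step has a barrier of 9.9 kcal/mol at M06-2X/6-311+G(d,p)//B3LYP-D3(BJ)/def2-SVP in the gas phase, in electronic energy, above the separated molecules. The two sides of the reaction are separated by a -38.3 kcal/mol reaction energy at M06-2X/6-311+G(d,p)//B3LYP-D3(BJ)/def2-SVP in the gas phase, in electronic energy, between the separate, relaxed molecules of the two sides. Going from B3LYP-D3(BJ)/def2-SVP to M06-2X/6-311+G(d,p)//B3LYP-D3(BJ)/def2-SVP, in electronic energy in the gas phase, raises the barrier, counted from the separated molecules, by 4.5 kcal/mol.

With the other basis set the step has a barrier of 12.0 kcal/mol at M06-2X/def2-TZVP//B3LYP-D3(BJ)/def2-SVP in the gas phase, in electronic energy, above the separated molecules. Beside it stands a -36.0 kcal/mol reaction energy at M06-2X/def2-TZVP//B3LYP-D3(BJ)/def2-SVP in the gas phase, in electronic energy, between the separate, relaxed molecules of the two sides. Going from B3LYP-D3(BJ)/def2-SVP to M06-2X/def2-TZVP//B3LYP-D3(BJ)/def2-SVP, in electronic energy in the gas phase, raises the barrier, counted from the separated molecules, by 6.6 kcal/mol.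

A third functional, with one basis set, completes the series. The step has a barrier of 13.1 kcal/mol at ωB97X-D/def2-TZVP//B3LYP-D3(BJ)/def2-SVP in the gas phase, in electronic energy, above the separated molecules. With it comes a -33.7 kcal/mol reaction energy at ωB97X-D/def2-TZVP//B3LYP-D3(BJ)/def2-SVP in the gas phase, in electronic energy, between the separate, relaxed molecules of the two sides. Going from B3LYP-D3(BJ)/def2-SVP to ωB97X-D/def2-TZVP//B3LYP-D3(BJ)/def2-SVP, in electronic energy in the gas phase, raises the barrier, counted from the separated molecules, by 7.7 kcal/mol.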